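I start at the bond that turns. In `n1n[c:6]([S:5]C)[n:7]([c:9]1[C@H:1]1N(C[C@H](S)C1)S(=O)(c1ccc2c(cccc2)c1)=O)-[c:2]1[c:4](c(F)cc([c:10]1[F:8])F)[F:3]`, case A, that bond is N7-C2, and it joins a triazole ring to a fluorinated benzene ring. In `[c:17]1([CH:18]2C(=C(C)NC(=C2C(=O)OCC)C)C(OCC)=O)[c:13]([n:15]c2sccn21)-[c:14]1[c:16](F)ccc[c:11]1[F:12]`, case B, that bond is C13-C14, and it joins a fused imidazothiazole to a fluorinated benzene ring. In each the step is a biaryl-type turn through the plane. That is what the two share. The difference at the axis I read at once: N7 is a ring nitrogen, and C13 is a ring carbon. The origin of the coordinates and energies is OrbMol v2, which is a neural network potential. Now I look at the neighbours. Around N7-C2 of case A, C9 bears a branched alkyl carbon, C6 bears a sulfur substituent, C10 bears a fluorine and C4 bears a fluorine. Of the four atoms beside the axis of case B, C16 bears a fluorine, C11 bears a fluorine, C17 bears a branched alkyl carbon and N15 is bare. The branched carbon of case A belongs to a pyrrolidine ring and holds H1. The branched carbon of case B belongs to a dihydropyridine ring and holds H18. The thiazole sulfur of case B lies beyond N15, on the bridgehead carbon. I ask myself which passage costs more: the side with S5 or the side with bare N15?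

I take case A first and follow each ring edge through the plane. At the top of the barrier C6 of case A faces C10 and C9 faces C4. At the top of the barrier the twist about N7-C2 of case A comes to 3°; it is about 65° in the starting form and about 65° in the final form. At the top of the barrier the torsion angle C6-N7-C2-C4 of case A comes to 179°. Where C6 of case A passes C10, S5···F8 closes to 2.47 Å at the top of the barrier. Where C9 of case A passes C4, the nearest approach is H1···F3 at 2.01 Å. The angle C6-N7-C2 of case A is 128° in the starting form, 129° at the top of the barrier and 128° in the final form. In the starting form N7-C2 of case A is 1.41 Å, at the top of the barrier 1.43 Å, in the final form 1.41 Å. Now I turn to the energy. Barriers start from the starting minimum, as gas-phase electronic energy. I write down a 29.1 kcal/mol barrier for case A. Each barrier comes from one starting conformer only. I hold on to that limit for both cases. The end minus the start of case A comes to 0.0 kcal/mol, and the two count as level. Behind these numbers stands a fitted model. The potential imitates ωB97M-V/def2-TZVPD.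

Case B comes next, and I follow the same edges. Going through the plane brings C17 of case B past C11 and N15 past C16. In the starting form the twist about C13-C14 of case B is about 50°, at the top of the barrier 0°, in the final form about 50°. Where C17 of case B passes C11, H18···F12 closes to 1.90 Å at the top of the barrier. The calculation shows a 6.7 kcal/mol barrier for case B. The end of case B lies at 0.1 kcal/mol against the start, which counts as level. I set the two side by side. The barrier of case A is 22.4 kcal/mol higher than that of case B. I also note the path taken. One transition state was found in each molecule, and others may exist. The drawings carry distant groups as well: a naphthalene sulfonyl group and a thiol in case A, a pair of ethyl esters in case B. These molecules differ in more than the groups beside the axis.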